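Student: In this formyl shift from oxygen to nitrogen, what happens to the bonds along the way, and how high is the climb?

Let us start at the reactant end of the path, with every bond still as it is drawn. The reactant is `[H]/[N:4]=[C:8](\C(C)=O)[O:1][CH:2]=O`. Read it atom by atom. C8 is the carbon in the middle. It carries an acetyl group, it is doubly bonded to N4, and it is singly bonded to O1. N4 bears one hydrogen. O1 is bonded on its other side to C2, and C2 is the carbon of a formyl group, with its own hydrogen and its own doubly bonded oxygen.

Now read the product, `CC(=O)[C:8]([NH:4][CH:2]=O)=[O:1]`. The formyl carbon C2 has a new neighbour. N4-C2 forms, and C2-O1 breaks. The skeleton between them adjusts as drawn: C8-O1 rises to a double bond, and N4-C8 drops to a single bond. N4 keeps its hydrogen, and the acetyl group stays on C8 untouched. So the formyl group is handed over from oxygen to nitrogen within one molecule.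

Count the atoms that take part: N4, C8, O1 and C2. They are linked in a chain in the reactant, and the new bond closes that chain, so the reacting atoms form a ring of four atoms at the transition state.

That leaves several questions open. Where on the path does the transition state lie? How long are N4-C2 and C2-O1 there, and what bond orders do they have? Is there one stage of bond change or several? How high is the barrier? And where does the energy stand once the bonds have finished changing?

Two conventions before any number. On the bonds, bond orders are Wiberg bond orders in the IAO basis. On the energies, energies are given in electronic energy at B3LYP-D3(BJ)/def2-SVP in the gas phase, unless something else is named, and a barrier is counted from the minimum at the reactant end of the path.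

As for the course of the change, along the path the bonds change in one stage. As for the place of the saddle point, the transition state lies at 41% of the stretch of the path in which the bonds change, and judged by how far the bond changes have come, the transition state is central.

Look now at the formyl carbon at that place, held between the oxygen it is leaving and the nitrogen it is going to. The calculation finds that 41% into the stretch of the path in which the bonds change, the electronic energy at B3LYP-D3(BJ)/def2-SVP in the gas phase stands at 25.2 kcal/mol above the minimum at the reactant end of the path; N4-C2 is 1.88 Å long (bond order 0.45), C2-O1 is 1.79 Å long (0.46).

For each of the two bonds one can also ask where its own change is at its midpoint. According to the calculation, N4-C2 reaches half of its change at 45% of the stretch of the path in which the bonds change, and C2-O1 reaches half of its change at 39% of that stretch.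

This brings us to your question about the climb. For the path itself the calculation gives a barrier of 25.2 kcal/mol in electronic energy above the minimum at the reactant end of the path at B3LYP-D3(BJ)/def2-SVP in the gas phase. A second energy evaluation on the same geometries gives a barrier of 25.4 kcal/mol in electronic energy above the minimum at the reactant end of the path at ωB97M-V/def2-TZVP//B3LYP-D3(BJ)/def2-SVP in the gas phase.

What remains is the far end of the path. There the things to look at are the distance between C2 and the oxygen it has left, the bond of C2 to nitrogen, and the energy relative to the start. The calculation finds that 100% into the stretch of the path in which the bonds change, the electronic energy at B3LYP-D3(BJ)/def2-SVP in the gas phase stands at -7.6 kcal/mol above the minimum at the reactant end of the path; N4-C2 is 1.43 Å long (bond order 0.99), C2-O1 is 2.56 Å long (0.02).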